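`O=[C:2]([N:6]=[N+:4]=[N-:3])[C:1]1(C2CCC2)CC1`

The carbonyl carbon C2 carries two things: the azide chain, through N6, and the ring carbon C1. C1 is a quaternary carbon of a cyclopropane ring, and it also bears a cyclobutyl group, so C1 has no hydrogen on it. The azide chain runs N6, N4, N3, with the formal positive charge on N4 and the formal negative charge on N3. This is an acyl azide, the classic starting material of a Curtius rearrangement, and the reaction as drawn is `O=[C:2]([N:6]=[N+:4]=[N-:3])[C:1]1(C2CCC2)CC1>>[N:3]#[N:4].O=[C:2]=[N:6][C:1]1(C2CCC2)CC1`.

Now read the two sides against each other. The left side has one molecule and the right side has two: dinitrogen, built from N3 and N4, and an isocyanate in which the oxygen, C2 and N6 stand in a row. The ring carbon C1 is bonded to C2 on the left and to N6 on the right, so the whole substituted cyclopropyl group has moved from carbon to nitrogen. C1-N6 forms and C1-C2 breaks. N6 is bonded to N4 on the left and stands apart from it on the right, so N6-N4 breaks as well. C2-N6 rises to a double bond. The arrow shows no intermediate between the two sides. The three-membered ring and the four-membered ring appear unchanged on the right, and C1 keeps its two ring bonds and its cyclobutyl group.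

What I want to know from this pair of structures is how high the pass is between the acyl azide and the isocyanate.

No structure was relaxed in a solvent: each number there rests on single points at the gas-phase geometries and is set against the gas phase; energies are electronic, at B3LYP-D3(BJ)/def2-SVP, the barrier counted from the minimum at the reactant end of the path; 0.5 kcal/mol or less counts as about the same. For this step the calculation finds a barrier of 39.1 kcal/mol in the gas phase. In acetonitrile the conductor-like model lowers the barrier by 1.8 kcal/mol and SMD lowers it by 1.2 kcal/mol. In toluene the conductor-like model lowers the barrier by 1.0 kcal/mol and SMD lowers it by 0.3 kcal/mol: the second counts as about the same as in the gas phase. Acetonitrile leaves the barrier 0.8 kcal/mol below where toluene leaves it, both in the conductor-like model. By charge is meant the IAO charge. The labelled atoms are, as drawn, the ring carbon C1, the carbonyl carbon C2 and the three azide nitrogens N6, N4 and N3: C1-N6 forms, C1-C2 and N6-N4 break, C2-N6 rises to a double bond and N4-N3 rises to a triple bond. The labelled atoms bear 0.40 e less charge, whatever its sign, at the transition state than at the reactant end of the path. Of every 100 steps computed alike whose labelled atoms bear over 0.10 e less charge, signs aside, at the transition state, acetonitrile in the conductor-like model lowers the barrier in 31, leaves it about the same in 36 and raises it in 33: this step is one of the 31 with the lower barrier; in SMD acetonitrile lowers this step's barrier. B3LYP-D3(BJ)/def2-SVP puts this step's gas-phase barrier too high: on the same geometries ωB97M-V/def2-TZVP gives 31.1 kcal/mol.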